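The ring of five reacting atoms at the saddle point of this step is assembled from two partners: `COC(=O)[C:9](C#N)=[N+:1]=[N-:3].C[Se][CH:5]=[CH2:7]>>COC(=O)[C@@:9]1(C#N)[N:1]=[N:3][C@H:5]([Se]C)[CH2:7]1`. Three of its atoms come from the diazo compound `COC(=O)[C:9](C#N)=[N+:1]=[N-:3]`, namely the chain C9, N1, N3. C9 carries a methyl ester group and a cyano group and has no hydrogen; N1 bears the formal positive charge and N3, the terminal atom, the formal negative charge. The other two atoms come from `C[Se][CH:5]=[CH2:7]`, in which C5 bears a selenium atom with its methyl group and is double-bonded to C7, a methylene end.

The product as drawn is `COC(=O)[C@@:9]1(C#N)[N:1]=[N:3][C@H:5]([Se]C)[CH2:7]1`. Two bonds form, and each joins an end of the three-atom chain to an end of the alkene: C9-C7 and N3-C5. The orientation is fixed by the drawing: the carbon end of the chain is joined to the methylene end, and the terminal nitrogen is joined to the carbon that carries selenium. C9-N1 drops to a single bond, and C7-C5 drops to a single bond as well. N1-N3 is drawn double on both sides of the arrow. The formal charges of the diazo unit are gone in the drawn product, a neutral five-membered ring in which C9 is a quaternary carbon holding the ester and cyano groups, C5 holds the selenium substituent and one hydrogen, and C7 is a ring methylene. C9 and C5 are stereocentres as drawn, and the two partners carry none. At the saddle point of this step, the ester carbonyl group is s-trans to the reacting C9-N1 double bond.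

Energies are electronic, at B3LYP-D3(BJ)/def2-SVP; the barrier is counted from the complex of the two partners; each number in a solvent rests on single points at the gas-phase geometries and is set against the gas phase; 0.5 kcal/mol or less counts as about the same. For this step the calculation finds a barrier of 25.9 kcal/mol in the gas phase. With the conductor-like model, acetonitrile lowers the barrier by 0.8 kcal/mol; toluene lowers it by 0.5 kcal/mol: the second counts as about the same as in the gas phase. With SMD, acetonitrile lowers the barrier by 2.1 kcal/mol; toluene lowers it by 1.2 kcal/mol. For acetonitrile SMD leaves the barrier 1.3 kcal/mol below the conductor-like model's, the larger of the two gaps between the models. Charges are IAO charges. The labelled atoms are C9, the carbon bearing the ester and cyano groups, N1 and N3, the two nitrogens of the diazo unit, and C5 and C7, the two alkene carbons; C9-C7 and N3-C5 form, C9-N1 and C7-C5 each drop to a single bond, and N1-N3 is drawn double on both sides. The labelled atoms bear 0.31 e less charge, whatever its sign, at the transition state than at the reactant end of the path. Take the 7,221 steps computed alike whose labelled atoms bear over 0.10 e less charge, signs aside, at the transition state: in every 100 of them acetonitrile in the conductor-like model lowers the barrier in 31, leaves it about the same in 37 and raises it in 32; this step is among the 31 with the lower barrier; in SMD acetonitrile lowers this step's barrier.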